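Here are the bonds to make and break in `O=[C:5](O)[NH:3]C[N:7]=[O:6]>>O=[C:5](O)[O:6][N:7]1C[NH:3]1`: N3-N7 forms, C5-O6 forms, N3-C5 breaks, and N7-O6 drops to a single bond. Read from the left, N3 carries the carbon C5, which bears a doubly bonded oxygen and a hydroxyl group, and N3 is tied through one methylene carbon to N7, which is doubly bonded to O6. Read from the right, C5 keeps both of those oxygens and is bonded to O6 as well, while N3, N7 and the methylene carbon make a three-membered ring. So the group on C5 moves from N3 to O6. At the saddle point the reacting atoms N3, N7, O6 and C5 form a ring of four atoms.

What I want from a result like this is plain: how high is that saddle point, how much energy separates the two ends, and how far do those numbers differ from one level of theory to another? The saddle point and the minima on both sides were optimised at B3LYP-D3(BJ)/def2-SVP in gas phase, and every other level here is a single point on those structures. Unless something else is named, an energy here is an electronic energy at B3LYP-D3(BJ)/def2-SVP in the gas phase, and a barrier is counted from the minimum at the reactant end of the path.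

Starting from the level that found the structures, the calculation gives a 77.4 kcal/mol barrier in electronic energy above the minimum at the reactant end of the path at B3LYP-D3(BJ)/def2-SVP in the gas phase. The whole step comes with a reaction energy of 31.3 kcal/mol in electronic energy between the minima at the two ends of the path at B3LYP-D3(BJ)/def2-SVP in the gas phase.

Next I take the same functional and basis set with the dispersion term left off. Those structures give a 77.4 kcal/mol barrier in electronic energy above the minimum at the reactant end of the path at B3LYP/def2-SVP//B3LYP-D3(BJ)/def2-SVP in the gas phase. The step there comes with a reaction energy of 30.1 kcal/mol in electronic energy between the minima at the two ends of the path at B3LYP/def2-SVP//B3LYP-D3(BJ)/def2-SVP in the gas phase. At B3LYP-D3(BJ)/def2-SVP, in electronic energy, the D3(BJ) dispersion term moves the barrier, counted from the minimum at the reactant end of the path, by 0.1 kcal/mol, which counts as about the same.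

Two levels remain, each with a different functional and a different basis set from the ones so far. What does the barrier come to at the first of them? Here the calculation arrives at a 73.4 kcal/mol barrier in electronic energy above the minimum at the reactant end of the path at M06-2X/def2-TZVP//B3LYP-D3(BJ)/def2-SVP in the gas phase. Its partner figure for the step is a reaction energy of 24.8 kcal/mol in electronic energy between the minima at the two ends of the path at M06-2X/def2-TZVP//B3LYP-D3(BJ)/def2-SVP in the gas phase. Set against B3LYP-D3(BJ)/def2-SVP, M06-2X/def2-TZVP//B3LYP-D3(BJ)/def2-SVP lowers the barrier, counted from the minimum at the reactant end of the path, by 4.0 kcal/mol, both in electronic energy in the gas phase.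

And at the last one? On the structures from the optimisation, the calculation shows a 73.6 kcal/mol barrier in electronic energy above the minimum at the reactant end of the path at ωB97M-V/def2-TZVP//B3LYP-D3(BJ)/def2-SVP in the gas phase. The step carries a reaction energy of 27.3 kcal/mol in electronic energy between the minima at the two ends of the path at ωB97M-V/def2-TZVP//B3LYP-D3(BJ)/def2-SVP in the gas phase. Set against B3LYP-D3(BJ)/def2-SVP, ωB97M-V/def2-TZVP//B3LYP-D3(BJ)/def2-SVP lowers the barrier, counted from the minimum at the reactant end of the path, by 3.8 kcal/mol, both in electronic energy in the gas phase.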